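Seeing `[H]/N=[C:7](\OC(=C)[CH:6]=[CH2:8])[CH:4]=O` next to `[H]/N=[C:7]1\OC(=C)[CH:6]1[CH2:8][CH:4]=O`, the forecaster thought at once of a small cyclic array with few electrons to shuffle. The forecaster reasoned that such a reorganisation should be electronically disfavoured. It reasoned that the formyl group would give weak support to whatever character builds up at C4, and that the imine nitrogen would help C7 only somewhat. To the forecaster, neither effect should offset the cost of cutting a strong carbon-carbon sigma bond. The barrier was therefore expected to stand above typical allowed pericyclic values.

On the look of the saddle point, the forecaster pictured the four-membered product ring as costly and expected the product to lie above the reactant in energy. The forecaster concluded that the transition state should be late. It reasoned that C7-C4 would be well stretched and that C4-C8 would be substantially formed. The forecaster expected the breaking bond to be somewhat longer than the forming bond to the formyl carbon.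

Now my own reading of the drawn structures, for later reference. The whole step is `[H]/N=[C:7](\OC(=C)[CH:6]=[CH2:8])[CH:4]=O>>[H]/N=[C:7]1\OC(=C)[CH:6]1[CH2:8][CH:4]=O`. In the reactant C7 carries the imine nitrogen, the ether oxygen and the formyl carbon C4. The vinyl group is C6 and C8, with C6 attached to the carbon that bears the methylene and the ether oxygen. Setting reactant and product side by side: C7-C4 breaks, C7-C6 forms, C4-C8 forms. The drawn double bond C6-C8 drops to a single bond. The new ring in the product counts four atoms: C7, the oxygen, the methylene-bearing carbon and C6. The reacting atoms C7, C4, C8 and C6 make a four-atom ring of their own at the transition state.

Geometry comes next. The calculation gives 1.93 Å for C7-C4 and 2.12 Å for C7-C6 and 1.76 Å for C4-C8 at the transition state. Comparing the two forming bonds: C4-C8 at the transition state, 1.76 Å, is shorter than C7-C6, 2.12 Å.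

How far has each bond changed in that one picture? A note on definitions: the bond orders are of Wiberg's kind, in the IAO basis and the charges are IAO charges, at B3LYP-D3(BJ)/def2-SVP on the data set's geometries. The calculation gives C7-C4 with a bond order of 0.48 at the transition state and C6-C8 with a bond order of 1.23. On the two forming bonds: the bond order of C7-C6 at the transition state, 0.26, is smaller than that of C4-C8, 0.62. As shares of the change: C7-C4 has made 50% of its change in bond order at the transition state, C7-C6 has made 28% of its change in bond order, and C4-C8 has made 63% of its change in bond order. Averaged: the three forming and breaking bonds have made 47% of their change in bond order on average. The charges around the four reacting atoms come out as a charge of 0.23 e on C7, a charge of 0.22 e on C4 and a charge of -0.31 e on C8.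

Then the energies, with the convention noted once: unless something else is named, an energy here is an electronic energy at B3LYP-D3/TZVP in the gas phase, and a barrier is counted from the reactant as the data set optimised it on its own. The RGD1 data set gives the energies, at B3LYP-D3/TZVP; ours, on the set's geometries, are the bond orders and charges, at B3LYP-D3(BJ)/def2-SVP; the set assigned the saddle point to this reaction with a trained classifier, and it reports no path followed from it at a DFT level. The data set lists this step in the opposite direction: the side told here as the reactant is the one that it lists as the product, and the barrier told here is counted from the data set's own energies of the saddle point and of that side. For the climb the calculation gives a 70.3 kcal/mol barrier in electronic energy at B3LYP-D3/TZVP in the gas phase (above the reactant as the data set optimised it on its own). Between the two sides it gives a -2.1 kcal/mol reaction energy in electronic energy at B3LYP-D3/TZVP in the gas phase (between the molecules of the two sides, each as the data set optimised it on its own). At this level, the calculation does not bear out the forecaster's guess that the product would lie above the reactant. For the way back it gives a 72.4 kcal/mol reverse barrier in electronic energy at B3LYP-D3/TZVP in the gas phase (above the product as the data set optimised it on its own).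

Item by item, for calibration. On the height: the blind forecast of 46.0 kcal/mol for the barrier in electronic energy at B3LYP-D3/TZVP in the gas phase (above the reactant as the data set optimised it on its own) was 24.3 kcal/mol too low. On the place of the saddle point: the blind forecast that the transition state would be late does not hold: the transition state is central. On the breaking bond: the blind forecast of 2.20 Å for C7-C4 at the transition state was 0.27 Å too long. On the bond to the formyl carbon: the forecast of 2.05 Å for C4-C8 was 0.29 Å too long.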